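`CC(=O)[N-:5][N+:2](C)=[CH2:3].CO[C:6]#[CH:7]`

Which bonds have to be made and broken, at C3, C7, N5 and C6, in `CC(=O)[N-:5][N+:2](C)=[CH2:3].CO[C:6]#[CH:7]>>CO[C:6]1=[CH:7][CH2:3][N:2](C)[N:5]1C(C)=O`?

The step drawn here, read from left to right, is a 1,3-dipolar cycloaddition of an azomethine imine to an alkyne.

Two new bonds stand on the product side: C3-C7 forms between the two carbon ends, and N5-C6 forms between the nitrogen and the other alkyne carbon. No bond is broken outright. C3-N2 drops to a single bond, and C6-C7, a triple bond on the left, drops to a double bond.

What are the two molecules on the left? The azomethine imine `[CH2:3]=[N+:2](C)[N-:5]C(C)=O` is neutral overall and carries two formal charges, the negative one on N5 and the positive one on N2. C3 is the methylene end of its C3-N2 double bond. The alkyne `C#COC` is methoxyacetylene, and its triple bond is terminal.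

What sits at the reacting atoms? N5 bears an acetyl group and C6 bears the methoxy group. C3 has two hydrogens and C7 has one.

What stands on the right? The product `CO[C:6]1=[CH:7][CH2:3][N:2](C)[N:5]1C(C)=O` is a single molecule with a five-membered ring that holds both nitrogens. Neither N2 nor N5 carries a formal charge on this side, and C3 is a ring methylene.

In this class two molecules become one; geometries, harmonic frequencies and energies are all computed at B3LYP-D3(BJ)/def2-SVP in the gas phase; the two reaction energies told here are taken between the separate, relaxed molecules of the two sides, as the product side's energy less the reactant side's; 298.15 K, every species an ideal gas at 1 atm. This step's reaction energy: -70.3 kcal/mol in electronic energy, -51.9 kcal/mol in free energy; the correction is +18.4 kcal/mol. By itself the entropy term is +15.2 kcal/mol: of two molecules' translation and rotation only one molecule's is left in the product; the rest of the correction, +3.2 kcal/mol, is zero-point energy and thermal enthalpy. Over all 22,021 computed steps in which two molecules become one, whatever their class, none larger than 28 non-hydrogen atoms, the middle one of the corrections is +18.1 kcal/mol; four in five stay between +16.1 kcal/mol and +19.7 kcal/mol; so a step of no known class is estimated by its electronic reaction energy plus 18.1 kcal/mol, with 2.0 kcal/mol as the margin. That margin comes from the classes counted, most of them cycloadditions, and does not hold for every class: many steps that join two molecules add only about 15 kcal/mol. +18.1 kcal/mol is the median correction of 137 counted steps of this one class; four in five of them lie from +16.6 kcal/mol to +19.4 kcal/mol; the step told here stands inside that range. To estimate the reaction energy in free energy of a further step of this class, add 18.1 kcal/mol to its electronic reaction energy and allow 1.5 kcal/mol, as far as that range reaches from the median; what the margin covers is the correction's spread, not the error of a reaction energy. Here the rule by the count of molecules yields -52.2 kcal/mol and the calculation -51.9 kcal/mol: a gap of 0.3 kcal/mol, inside that rule's margin of 2.0 kcal/mol. The class's rule on this step: -70.3 kcal/mol plus 18.1 kcal/mol gives -52.2 kcal/mol, 0.3 kcal/mol from the computed -51.9 kcal/mol, inside the class's margin of 1.5 kcal/mol; here the two rules come equally near.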